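`CO[C:7]([O:1][CH2:6][C:8](c1ccccc1)=[CH2:5])=[S:3]`

I start with the atoms as drawn. C7 carries a methoxy group, a double bond to S3 and a single bond to O1. O1 leads to the methylene carbon C6. C6 is joined to C8, and C8 bears a phenyl ring and the terminal methylene carbon C5. The step is `CO[C:7]([O:1][CH2:6][C:8](c1ccccc1)=[CH2:5])=[S:3]>>CO[C:7](=[O:1])[S:3][CH2:5][C:8](c1ccccc1)=[CH2:6]`.

As drawn, from left to right, this step is a concerted [3,3] rearrangement of an O-allylic thiono compound to the S-allylic thiolo compound.

I commit to the bond changes. S3-C5 forms. O1-C6 breaks. C7-O1 rises to a double bond and S3-C7 drops to a single bond. C6-C8 rises to a double bond and C8-C5 drops to a single bond. The reacting atoms form a ring of six atoms, a chair at the transition state.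

How high should this be? The forecaster reasoned that the long and soft forming sulfur-carbon bond would accommodate the geometric demands easily. It thought that the phenyl group on C8 would slightly stabilise the delocalised allyl fragment. It thought that the methoxy group on C7 would make the sulfur more nucleophilic. The forecaster concluded that both groups should help the barrier.

And the overall energy? The forecaster reasoned that the carbon-oxygen double bond gained would be much stronger than the carbon-sulfur double bond lost. It argued that swapping a carbon-oxygen single bond for a carbon-sulfur single bond would offset part of that gain. The forecaster concluded that the step should be clearly exothermic.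

Now I need energies. Unless something else is named, an energy here is an electronic energy at ωB97M-V/def2-TZVP on geometries from B3LYP-D3(BJ)/def2-SVP in the gas phase, and a barrier is counted from the reactant at its lowest located minimum. I begin with the bare saddle point, where the calculation gives a barrier of 31.4 kcal/mol in electronic energy above the reactant at its lowest located minimum at ωB97M-V/def2-TZVP//B3LYP-D3(BJ)/def2-SVP in the gas phase. The blind forecast of 25.0 kcal/mol for the barrier in electronic energy above the reactant at its lowest located minimum at ωB97M-V/def2-TZVP//B3LYP-D3(BJ)/def2-SVP in the gas phase lies 6.4 kcal/mol under the calculated value.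

I go on to the next kind of energy. With zero-point energy I reach a barrier of 29.7 kcal/mol in electronic energy with zero-point energy above the reactant at its lowest located minimum at ωB97M-V/def2-TZVP//B3LYP-D3(BJ)/def2-SVP in the gas phase. Enthalpy comes next, with a barrier of 29.5 kcal/mol in enthalpy above the reactant at its lowest located minimum at ωB97M-V/def2-TZVP//B3LYP-D3(BJ)/def2-SVP in the gas phase. For free energy I take a barrier of 30.6 kcal/mol in free energy (harmonic, 1 atm) above the reactant at its lowest located minimum at ωB97M-V/def2-TZVP//B3LYP-D3(BJ)/def2-SVP in the gas phase.

The treatment after Grimme gives each vibration an entropy between that of a harmonic oscillator and that of a free rotor, closer to the rotor the softer the vibration, while zero-point energy and enthalpy stay harmonic. With it I have a barrier of 30.3 kcal/mol in free energy (low modes after Grimme, 1 atm) above the reactant at its lowest located minimum at ωB97M-V/def2-TZVP//B3LYP-D3(BJ)/def2-SVP in the gas phase.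

I switch the standard state now. The harmonic treatment stands at a barrier of 30.6 kcal/mol in free energy (harmonic, 1 M) above the reactant at its lowest located minimum at ωB97M-V/def2-TZVP//B3LYP-D3(BJ)/def2-SVP in the gas phase. The Grimme treatment stands at a barrier of 30.3 kcal/mol in free energy (low modes after Grimme, 1 M) above the reactant at its lowest located minimum at ωB97M-V/def2-TZVP//B3LYP-D3(BJ)/def2-SVP in the gas phase.

Where do I count from? So far my zero has been the reactant at its lowest located minimum. The minimum at the reactant end of the path is a starting point of its own. From there I get a barrier of 28.3 kcal/mol in electronic energy above the minimum at the reactant end of the path at ωB97M-V/def2-TZVP//B3LYP-D3(BJ)/def2-SVP in the gas phase.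

Where does the step lead? The path ends with a -14.0 kcal/mol reaction energy in electronic energy between the minima at the two ends of the path at ωB97M-V/def2-TZVP//B3LYP-D3(BJ)/def2-SVP in the gas phase. I also note a -13.2 kcal/mol reaction energy in electronic energy between the minima at the two ends of the path at B3LYP-D3(BJ)/def2-SVP in the gas phase. The calculation adds a -16.6 kcal/mol reaction energy in electronic energy between the separate, relaxed molecules of the two sides at ωB97M-V/def2-TZVP//B3LYP-D3(BJ)/def2-SVP in the gas phase. The blind forecast of -15.0 kcal/mol for the reaction energy in electronic energy between the separate, relaxed molecules of the two sides at ωB97M-V/def2-TZVP//B3LYP-D3(BJ)/def2-SVP in the gas phase lies 1.6 kcal/mol over the calculated value and counts as a hit.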